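Look at the reaction as drawn, `CO[C:9]1=[N:7][C@H:3](c2ccc(F)cc2)[CH2:4]1>>CO[C:9](/[N:7]=[CH:3]/c1ccc(F)cc1)=[CH2:4]`, and start on the left. The four-membered ring holds C9, N7, C3 and C4. A methoxy group sits on C9, which carries the double bond to N7. A fluorophenyl group and a hydrogen sit on the stereocentre C3, and C4 is a methylene between C3 and C9. What changes on the right? C4-C3 breaks, and the ring is gone. C4-C9 rises to a double bond, N7-C3 rises to a double bond, and C9-N7 drops to a single bond. As drawn, from left to right, this step is a four-electron ring opening of a 1-azetine.

Now, what do we mean by "the barrier" of this step? One saddle point stands between the two ends, yet how many numbers can you quote for it? Which kind of energy do you pick, and from where do you count? We need a convention: the level is ωB97M-V/def2-TZVP//B3LYP-D3(BJ)/def2-SVP in the gas phase and the energies are given in electronic energy, unless something else is named; a barrier is counted from the reactant at its lowest located minimum.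

Begin with the bare electronic energy. For the breaking of C4-C3 the calculation gives a 33.3 kcal/mol barrier in electronic energy above the reactant at its lowest located minimum at ωB97M-V/def2-TZVP//B3LYP-D3(BJ)/def2-SVP in the gas phase.

Next, what does the zero-point term do? Including it, the step has a 31.5 kcal/mol barrier in electronic energy with zero-point energy above the reactant at its lowest located minimum at ωB97M-V/def2-TZVP//B3LYP-D3(BJ)/def2-SVP in the gas phase. Go on to enthalpy, and the saddle point stands at a 31.5 kcal/mol barrier in enthalpy above the reactant at its lowest located minimum at ωB97M-V/def2-TZVP//B3LYP-D3(BJ)/def2-SVP in the gas phase.

The next quantity is the one that enters a rate constant: the reversible work, at a given temperature, of carrying the molecules to the saddle point. Now for that quantity itself: the step shows a 31.9 kcal/mol barrier in free energy (harmonic, 1 atm) above the reactant at its lowest located minimum at ωB97M-V/def2-TZVP//B3LYP-D3(BJ)/def2-SVP in the gas phase. What about the treatment of the low modes? Here the step shows a 31.6 kcal/mol barrier in free energy (low modes after Grimme, 1 atm) above the reactant at its lowest located minimum at ωB97M-V/def2-TZVP//B3LYP-D3(BJ)/def2-SVP in the gas phase. And the standard state? The two remaining values are a 31.9 kcal/mol barrier in free energy (harmonic, 1 M) above the reactant at its lowest located minimum at ωB97M-V/def2-TZVP//B3LYP-D3(BJ)/def2-SVP in the gas phase and a 31.6 kcal/mol barrier in free energy (low modes after Grimme, 1 M) above the reactant at its lowest located minimum at ωB97M-V/def2-TZVP//B3LYP-D3(BJ)/def2-SVP in the gas phase.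

From where do you count, then? One molecule reacts here, so the count starts from that molecule. Which of its minima do you take? The lowest minimum has been our zero up to now. The minimum at the reactant end of the path is a starting point of its own, and from it the calculation puts a 33.3 kcal/mol barrier in electronic energy above the minimum at the reactant end of the path at ωB97M-V/def2-TZVP//B3LYP-D3(BJ)/def2-SVP in the gas phase.

Where does the step lead? The step has a reaction energy of 4.3 kcal/mol in electronic energy between the minima at the two ends of the path at ωB97M-V/def2-TZVP//B3LYP-D3(BJ)/def2-SVP in the gas phase. The calculation also has a reaction energy of -2.2 kcal/mol in electronic energy between the minima at the two ends of the path at B3LYP-D3(BJ)/def2-SVP in the gas phase.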